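`c1cncc(/[CH:6]=[CH:3]\[CH2:7][O:8][CH:9]=[CH2:2])c1`

I start with the ring of atoms in which the bonds change. Going round: C2, C9, O8, C7, C3, C6. In the reactant `c1cncc(/[CH:6]=[CH:3]\[CH2:7][O:8][CH:9]=[CH2:2])c1` five of these links are drawn, and the gap lies between C2 and C6. The product is `c1cncc([C@@H:6]([CH2:2][CH:9]=[O:8])[CH:3]=[CH2:7])c1`.

I walk the ring bond by bond. C2-C6 forms. O8-C7 breaks. C9-O8 rises to a double bond, which gives the aldehyde. C7-C3 rises to a double bond, which gives the vinyl end. C2-C9 drops to a single bond. C3-C6 drops to a single bond. C6 carries the pyridine ring on both sides of the arrow, and in the product it is a stereocentre.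

At the saddle point the reacting atoms form a ring of six, and its shape is a boat. That saddle point and the minima on both sides were optimised at B3LYP-D3(BJ)/def2-SVP. Every other level is a single point on those geometries.

Now I need an energy, and I fix my convention: unless something else is named, an energy here is an electronic energy at B3LYP-D3(BJ)/def2-SVP in the gas phase, and a barrier is counted from the reactant at its lowest located minimum.

How high is the barrier, and how does the number differ between these levels? I take the levels by name. In the calculation, on the geometries optimised at B3LYP-D3(BJ)/def2-SVP, the saddle point's and those of the minima on both sides, the barrier in electronic energy above the reactant at its lowest located minimum in the gas phase comes to 34.1 kcal/mol at B3LYP-D3(BJ)/def2-SVP, 36.2 kcal/mol at B3LYP/6-31G(d), 42.3 kcal/mol at M06-2X/def2-TZVP, 37.8 kcal/mol at PBE0-D3(BJ)/def2-SVP and 40.5 kcal/mol at ωB97X-D/def2-TZVP.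

What does each level give for the reaction energy? The geometry's own level returns a -12.4 kcal/mol reaction energy in electronic energy between the separate, relaxed molecules of the two sides at B3LYP-D3(BJ)/def2-SVP in the gas phase. Next I note a -11.3 kcal/mol reaction energy in electronic energy between the separate, relaxed molecules of the two sides at B3LYP/6-31G(d)//B3LYP-D3(BJ)/def2-SVP in the gas phase. Then there is a -12.0 kcal/mol reaction energy in electronic energy between the separate, relaxed molecules of the two sides at M06-2X/def2-TZVP//B3LYP-D3(BJ)/def2-SVP in the gas phase. Beside it stands a -13.8 kcal/mol reaction energy in electronic energy between the separate, relaxed molecules of the two sides at PBE0-D3(BJ)/def2-SVP//B3LYP-D3(BJ)/def2-SVP in the gas phase. The remaining entry is a -15.1 kcal/mol reaction energy in electronic energy between the separate, relaxed molecules of the two sides at ωB97X-D/def2-TZVP//B3LYP-D3(BJ)/def2-SVP in the gas phase.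

Now the shifts against the geometry's own level, in the same order. In electronic energy in the gas phase, the change from B3LYP-D3(BJ)/def2-SVP to B3LYP/6-31G(d)//B3LYP-D3(BJ)/def2-SVP raises the barrier, counted from the reactant at its lowest located minimum, by 2.2 kcal/mol. In electronic energy in the gas phase, the change from B3LYP-D3(BJ)/def2-SVP to M06-2X/def2-TZVP//B3LYP-D3(BJ)/def2-SVP raises the barrier, counted from the reactant at its lowest located minimum, by 8.2 kcal/mol. In electronic energy in the gas phase, the change from B3LYP-D3(BJ)/def2-SVP to PBE0-D3(BJ)/def2-SVP//B3LYP-D3(BJ)/def2-SVP raises the barrier, counted from the reactant at its lowest located minimum, by 3.8 kcal/mol. In electronic energy in the gas phase, the change from B3LYP-D3(BJ)/def2-SVP to ωB97X-D/def2-TZVP//B3LYP-D3(BJ)/def2-SVP raises the barrier, counted from the reactant at its lowest located minimum, by 6.5 kcal/mol.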